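Question: `COc1ccc([N:2]=[N+:1]=[N-:8])cc1.C/[CH:6]=[CH:5]/C=O>>COc1ccc([N:2]2[N:1]=[N:8][C@@H:6](C)[C@@H:5]2C=O)cc1` On the way to the transition state, is it the central nitrogen of the azide group whose charge changes most toward negative?

Answer: As drawn, an aryl azide with a methoxy group on its ring meets an enal that has a methyl group at the end of its carbon-carbon double bond. Two bonds form, N2-C5 and N8-C6, and a ring of five atoms closes.

In the names used from here on, partner A is `COc1ccc([N:2]=[N+:1]=[N-:8])cc1`, which bears N1, N2 and N8, and partner B is `C/[CH:6]=[CH:5]/C=O`, which bears C5 and C6. For the azide and the enal, where the path begins, the two partners lie side by side in one complex.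

In e, and in the order reactant end of the path, transition state, product end, the labelled atoms bear these IAO charges, at B3LYP-D3(BJ)/def2-SVP: N2 -0.25, -0.15, -0.07; N1 0.33, 0.17, -0.02; N8 -0.19, -0.17, -0.18; C5 -0.19, -0.16, -0.09; C6 -0.07, -0.09, -0.02.

N1 is the central nitrogen of the azide group, drawn with a formal positive charge between N2 and N8, and the largest shift toward negative charge among the labelled atoms on the way to the transition state is N1's: 0.16 e. Between the azide and the enal as whole molecules, neither partner's net charge reaches 0.05 e at the transition state.

Once more in the order reactant end of the path, transition state, product end, the bonds that change have these Wiberg orders (IAO basis, at B3LYP-D3(BJ)/def2-SVP): N2-C5 0.00, 0.31, 0.96; N8-C6 0.00, 0.43, 0.98; N2-N1 1.52, 1.41, 1.14; C5-C6 1.82, 1.42, 0.95; N1-N8 2.29, 2.04, 1.81.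

N8 is the terminal nitrogen of the azide group and C6 is the alkene carbon that bears the methyl group. In the mode that belongs to the single imaginary frequency of 381i cm-1 at the transition state, N8-C6 has the largest share of the stretching of the two forming bonds: 65%.

The azide group is drawn as a chain of three nitrogens in the reactant and as part of the ring in the product; to reach its shape at the transition state partner A needs 24.1 kcal/mol of electronic energy and partner B 8.9 kcal/mol at B3LYP-D3(BJ)/def2-SVP in the gas phase: the larger part of the distortion is partner A's. Against this cost the calculation sets an electronic interaction energy of -20.2 kcal/mol between the two distorted partners at the transition state at B3LYP-D3(BJ)/def2-SVP in the gas phase.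

The Wiberg orders of an atom's own changing bonds, summed at the reactant end of the path, then at the transition state, then at the product end: N1 (N2-N1 and N1-N8): 3.81, 3.45, 2.95, with a value at the transition state that is neither its lowest nor its highest by as much as 0.10.

For the closure of the ring at N2-C5 and N8-C6 the calculation finds a barrier in electronic energy above the separated molecules at ωB97M-V/def2-TZVP//B3LYP-D3(BJ)/def2-SVP in the gas phase that comes to 19.1 kcal/mol.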